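Let me take the step as drawn: `COC(=O)[CH:5]=[N+:3]=[N-:1].C[C:4]#[C:2]c1ccco1>>COC(=O)[C@H:5]1[N:3]=[N:1][C:4](C)=[C:2]1c1ccco1`.

The forecaster thought of a linear dipole running from C5 through N3 to N1. It reasoned that this dipole would add across the triple bond of the alkyne. It judged that the ester group on C5 would withdraw electron density from the dipole. It expected the ends of the dipole to be less nucleophilic for that reason. The forecaster reasoned that the alkyne partner would then matter. It thought the furan ring on C2 would donate into the triple bond. It thought the same ring would carry incipient charge through conjugation. It pictured the diazo carbon as the softer, more nucleophilic end of the dipole. It expected C5-C2 to be the more advanced bond at the transition state. N1-C4 should trail, joining a harder terminal nitrogen to the methyl-bearing carbon. The forecaster concluded that C5-C2 would be clearly shorter than N1-C4.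

Then came the price of the step. The forecaster reasoned that bending the linear dipole would cost energy. It expected bending at the alkyne carbons to cost energy too. It assumed that the s-trans ester would remove nothing from that cost. It judged that a diazo ester and an internal alkyne would react sluggishly. It thought the new bonds would still be long at the transition state. It expected the triple bond to be only slightly bent there. It concluded that the transition state would be central.

I set those expectations down and read the structures myself. C5 carries the ester group and one hydrogen. N1 is the terminal nitrogen. C2 carries the furan ring, and C4 carries the methyl group. Two bonds form: C5-C2 and N1-C4. The product holds a ring of five atoms: C5, N3, N1, C4 and C2. C5-N3 drops to a single bond. C2-C4 drops to a double bond.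

The step drawn here, read from left to right, is a 1,3-dipolar cycloaddition of a diazo compound to an alkyne.

Partner A is `COC(=O)[CH:5]=[N+:3]=[N-:1]`, which bears N1, N3 and C5, and partner B is `C[C:4]#[C:2]c1ccco1`, which bears C2 and C4. The path runs in one stage.

I go to the saddle point. It has a single imaginary frequency of 456i cm-1. I start with the carbon-carbon contact. The optimised structure has a C5-C2 distance of 2.26 Å at the transition state. The forecast of 2.25 Å for C5-C2 came out 0.01 Å too short, which counts as a hit.

Now the contact between nitrogen and carbon. Here the same structure shows an N1-C4 distance of 2.20 Å. The forecast of 2.45 Å for N1-C4 came out 0.25 Å too long.

I note where these contacts end up. The path closes on a C5-C2 distance of 1.50 Å at the product end of the path and an N1-C4 distance of 1.42 Å.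

Next I look at the electrons, and I fix my terms: by bond order is meant the Wiberg bond order in the IAO basis, by charge the IAO charge, at B3LYP-D3(BJ)/def2-SVP. The new bonds stand at a bond order of 0.29 for C5-C2 at the transition state and a bond order of 0.30 for N1-C4. The old bonds stand at a bond order of 1.26 for C5-N3, a bond order of 2.36 for C2-C4 and a bond order of 2.29 for N3-N1. C5-C2 stands at 29% of its change in bond order, and N1-C4 stands at 27% of its change in bond order. The two forming bonds have made 28% of their change in bond order on average. The blind forecast that the transition state would be central does not hold: the transition state is early.

Which way does charge move? Partner A has given up 0.05 e of charge at the transition state, and partner B has taken up 0.05 e of charge at the transition state. The frontier orbitals come next. The gap from the HOMO of partner A to the LUMO of partner B at B3LYP-D3(BJ)/def2-SVP, 6.2 eV, is larger than the gap from the HOMO of partner B to the LUMO of partner A at B3LYP-D3(BJ)/def2-SVP, 3.8 eV.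

That leaves the energy. Unless the sentence names something else, read every energy as electronic energy at ωB97M-V/def2-TZVP on geometries from B3LYP-D3(BJ)/def2-SVP in the gas phase and every barrier as measured from the separated molecules. For the step as a whole, the calculation gives a -50.2 kcal/mol reaction energy at ωB97M-V/def2-TZVP//B3LYP-D3(BJ)/def2-SVP in the gas phase, in electronic energy, between the separate, relaxed molecules of the two sides. Then the climb to the saddle point: the computed path has a barrier of 19.8 kcal/mol at ωB97M-V/def2-TZVP//B3LYP-D3(BJ)/def2-SVP in the gas phase, in electronic energy, above the separated molecules. The blind forecast of 21.0 kcal/mol for the barrier in electronic energy above the separated molecules at ωB97M-V/def2-TZVP//B3LYP-D3(BJ)/def2-SVP in the gas phase came out 1.2 kcal/mol too high, which counts as a hit.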